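The first thought on seeing `CCC[C:8][N:4](C)C.C[SiH3:5]>>CCC[C@H:8]([N:4](C)C)[SiH2:5]C` concerns the divalent carbon C8 and the nitrogen N4 attached to it. As drawn, from left to right, this step is an insertion of a singlet carbene into the Si-H bond of a hydrosilane. Partner A is `CCC[C:8][N:4](C)C`, which bears N4 and C8, and partner B is `C[SiH3:5]`, which bears H5 and Si5.

The forecaster reasoned that the lone pair on N4 would donate into the empty orbital on C8. It reasoned that the resulting carbene would be well stabilised and nucleophilic. The forecaster expected that filling this orbital would make the removal of H5 from silicon less favourable, which should raise the barrier above that of an unstabilised carbene. The weak silicon-hydrogen bond and the strong bonds of the product should still keep the climb in check. The forecaster pictured C8 taking up H5 through its empty orbital and building the bond to Si5 through its lone pair. Si5-H5 should be stretched at the transition state. C8-Si5 should still be long there, since the bond to silicon was thought to trail the transfer of hydrogen. With partial progress in both bond changes, the transition state should sit midway between the two ends of the path.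

What the calculation has to offer begins with the energies of the path. Unless something else is named, an energy here is an electronic energy at ωB97M-V/def2-TZVP on geometries from B3LYP-D3(BJ)/def2-SVP in the gas phase, and a barrier is counted from the complex of the two partners. Its saddle point has a single imaginary frequency of 266i cm-1. Taken from end to end, the path comes to a reaction energy of -49.1 kcal/mol in electronic energy between the minima at the two ends of the path at ωB97M-V/def2-TZVP//B3LYP-D3(BJ)/def2-SVP in the gas phase. How high is the saddle point above the complex? With the saddle point and the minima on both sides kept as optimised at B3LYP-D3(BJ)/def2-SVP, the barrier in electronic energy above the complex of the two partners in the gas phase comes to 5.5 kcal/mol at B3LYP-D3(BJ)/def2-SVP, 8.6 kcal/mol at B3LYP/6-31G(d), 1.7 kcal/mol at PBE0-D3(BJ)/def2-TZVP, 7.2 kcal/mol at ωB97X-D/6-311+G(d,p) and 6.2 kcal/mol at ωB97M-V/def2-TZVP. The blind forecast of 12.0 kcal/mol for the barrier in electronic energy above the complex of the two partners at ωB97M-V/def2-TZVP//B3LYP-D3(BJ)/def2-SVP in the gas phase came out 5.8 kcal/mol too high.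

The geometry of the saddle point comes next, beginning with the bond that breaks. The calculation has Si5-H5 measuring 1.49 Å at the reactant end of the path and Si5-H5 measuring 1.62 Å at the transition state. The forecast of 1.65 Å for Si5-H5 came out 0.03 Å too long, which counts as a hit. Turning to the bond between carbon and silicon, the optimised structure has C8-Si5 measuring 2.03 Å. The forecast of 2.45 Å for C8-Si5 came out 0.42 Å too long. The same bond appears as C8-Si5 measuring 1.93 Å at the product end of the path. The new bond from carbon to hydrogen appears as C8-H5 measuring 1.83 Å at the transition state and C8-H5 measuring 1.12 Å at the product end of the path.

By bond order is meant the Wiberg bond order in the IAO basis, by charge the IAO charge, at B3LYP-D3(BJ)/def2-SVP. The transition state carries C8-Si5 with a bond order of 0.61 at the transition state, C8-H5 with a bond order of 0.27 and Si5-H5 with a bond order of 0.57. The link from carbon to the amino nitrogen stands with C8-N4 with a bond order of 1.44. Expressed as progress, C8-Si5 stands at 64% of its change in bond order, and C8-H5 stands at 29% of its change in bond order. Si5-H5 stands at 40% of its change in bond order. Along the path C8-H5 lags behind C8-Si5. The forecast that the bond to silicon would trail the transfer of hydrogen does not hold. On average the three forming and breaking bonds stand at 44% of their change in bond order at the transition state. The step has a synchronicity of 0.78 at the transition state.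

What of the electrons passing between the two molecules? Partner A has given up 0.12 e of charge at the transition state, and partner B has taken up 0.12 e of charge at the transition state. On the frontier orbitals, the gap from the HOMO of partner A to the LUMO of partner B at B3LYP-D3(BJ)/def2-SVP, 5.8 eV, is smaller than the gap from the HOMO of partner B to the LUMO of partner A at B3LYP-D3(BJ)/def2-SVP, 9.0 eV. On the cost of reshaping the partners, the electronic distortion energy of partner A at B3LYP-D3(BJ)/def2-SVP in the gas phase, 5.9 kcal/mol, is smaller than that of partner B, 16.2 kcal/mol. Against that cost stands an electronic interaction energy of -20.9 kcal/mol between the two distorted partners at the transition state at B3LYP-D3(BJ)/def2-SVP in the gas phase.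

Last comes the overall form of the path. Along the path the bonds change in one stage. The blind forecast that the transition state would be central holds: the transition state is central.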